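Bonds to make and break, read off `C[Si](C)(C)[C:4]1=[C:3](Cl)[C:7](=[O:8])[C:1](=[O:9])[O:6]1>>C[Si](C)(C)[C:4]([C:3](Cl)=[C:7]=[O:8])=[O:6].[C-:1]#[O+:9]`: nothing to make between atoms that start apart, and two to break, O6-C1 and C1-C7.

The step drawn here, read from left to right, is a loss of carbon monoxide from a furan-2,3-dione to an alpha-oxoketene.

Left side first, one molecule: `C[Si](C)(C)[C:4]1=[C:3](Cl)[C:7](=[O:8])[C:1](=[O:9])[O:6]1`, a five-membered ring of O6, C1, C7, C3 and C4. Ring oxygen O6 is singly bonded to C1 and C4. C1 is double-bonded to O9 outside the ring, C7 is double-bonded to O8 outside the ring, and C3 and C4 share the ring's one carbon-carbon double bond. Substituents to note: C4 bears the trimethylsilyl group, and C3 bears a chlorine atom. The right side has two molecules. One is the open chain `C[Si](C)(C)[C:4](=[O:6])[C:3](Cl)=[C:7]=[O:8]`, where O6-C4 rises to a double bond, C3-C4 drops to a single bond and C7-C3 rises to a double bond. Its carbon C7 stands between C3 and O8, with a double bond on each side. The other molecule is `[C-:1]#[O+:9]`, just C1 and O9. C1-O9 is drawn there as a triple bond, with a formal negative charge on C1 and a formal positive charge on O9.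

By reaction energy is meant the difference between the separate, relaxed molecules of the two sides; all energies are electronic energies in the gas phase; the two levels differ in how the energy is computed, not in the structures: the geometries are those of B3LYP-D3(BJ)/def2-SVP.

From B3LYP/def2-SVP to B3LYP-D3(BJ)/def2-SVP this step's reaction energy goes from 26.1 kcal/mol to 29.2 kcal/mol: the reaction energy shifts by +3.1 kcal/mol.

For this class (350 counted steps), the same change of level shifts the reaction energy by +3.0 kcal/mol in the median, by +2.6 kcal/mol to +3.2 kcal/mol in eight of ten; among those counted, this step lies inside that span.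

As to a further step of the class, the estimate of the reaction energy at B3LYP-D3(BJ)/def2-SVP is the value at B3LYP/def2-SVP plus 3.0 kcal/mol, with a margin of 0.4 kcal/mol, that span's farthest reach from its median; that margin is on the change of level alone.

This step by the rule: 26.1 kcal/mol plus 3.0 kcal/mol comes to 29.1 kcal/mol; at B3LYP-D3(BJ)/def2-SVP the calculation gives 29.2 kcal/mol, 0.1 kcal/mol away, inside the margin.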